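Which bonds have to be made and which broken in `C[C:8]#[N+:5][CH-:2]/[C:6](C)=[N:9]/C1CCCC1>>C[c:8]1[n:5][cH:2][c:6](C)[n:9]1C1CCCC1`? One bond is new: C8-N9 forms, and the open chain closes on itself. Nothing else is gained or lost outright in the drawing, yet the rest of the skeleton cannot stay as it is. C2-C6, single on the left, gains double-bond character. C6-N9, double on the left, drops to a single bond. C8-N5 starts as a triple bond, with the formal positive charge on N5 and the formal negative charge on C2; it drops to a double bond, and the product carries neither charge. The two methyl groups stand on C8 and C6, the cyclopentyl group on N9, and all three are still in place on the right. The product has a five-membered ring.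

The step drawn here, read from left to right, is a ring closure of a C-imidoyl nitrile ylide to an imidazole.

What has to be known now? How high is this step, and what exactly does "the barrier" of its saddle point mean? A figure says little until its terms are named. What follows is electronic energy at ωB97M-V/def2-TZVP on geometries from B3LYP-D3(BJ)/def2-SVP in the gas phase wherever nothing else is named, with each barrier counted from the reactant at its lowest located minimum. For the closing of C8-N9 the calculation arrives at a barrier in electronic energy above the reactant at its lowest located minimum at ωB97M-V/def2-TZVP//B3LYP-D3(BJ)/def2-SVP in the gas phase that comes to 0.7 kcal/mol.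

Is that figure a property of the saddle point alone, or also of the method that priced it? The sceptical test holds the structures still and changes the method. With the saddle point and the minima on both sides kept as optimised at B3LYP-D3(BJ)/def2-SVP, the barrier in electronic energy above the reactant at its lowest located minimum in the gas phase comes to 1.3 kcal/mol at B3LYP-D3(BJ)/def2-SVP, 2.6 kcal/mol at M06-2X/6-31G(d), 2.7 kcal/mol at M06-2X/def2-TZVP, 1.4 kcal/mol at PBE0-D3(BJ)/def2-SVP and 0.7 kcal/mol at ωB97M-V/def2-TZVP. Taking the methods one by one, set against B3LYP-D3(BJ)/def2-SVP, M06-2X/6-31G(d)//B3LYP-D3(BJ)/def2-SVP raises the barrier, counted from the reactant at its lowest located minimum, by 1.3 kcal/mol, both in electronic energy in the gas phase. In the same comparison, set against B3LYP-D3(BJ)/def2-SVP, M06-2X/def2-TZVP//B3LYP-D3(BJ)/def2-SVP raises the barrier, counted from the reactant at its lowest located minimum, by 1.4 kcal/mol, both in electronic energy in the gas phase. Still in that comparison, set against B3LYP-D3(BJ)/def2-SVP, PBE0-D3(BJ)/def2-SVP//B3LYP-D3(BJ)/def2-SVP moves the barrier, counted from the reactant at its lowest located minimum, by 0.1 kcal/mol, which counts as about the same, both in electronic energy in the gas phase.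

And what does a surrounding continuum do to the number? Going from the gas phase to a conductor-like polarizable continuum model of acetonitrile at B3LYP-D3(BJ)/def2-SVP, in electronic energy, moves the barrier, counted from the reactant at its lowest located minimum, by 0.9 kcal/mol, which counts as about the same. Changing the solvent, going from the gas phase to a conductor-like polarizable continuum model of toluene at B3LYP-D3(BJ)/def2-SVP, in electronic energy, moves the barrier, counted from the reactant at its lowest located minimum, by 0.5 kcal/mol, which counts as about the same. Changing the model and keeping that solvent, going from the gas phase to the SMD (solvation model based on density) continuum model of toluene at B3LYP-D3(BJ)/def2-SVP, in electronic energy, moves the barrier, counted from the reactant at its lowest located minimum, by 0.8 kcal/mol, which counts as about the same.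

Where does the step lead? The step shows a reaction energy in electronic energy between the minima at the two ends of the path at B3LYP-D3(BJ)/def2-SVP in the gas phase that comes to -59.5 kcal/mol. It has a reaction energy in electronic energy between the minima at the two ends of the path at ωB97M-V/def2-TZVP//B3LYP-D3(BJ)/def2-SVP in the gas phase that comes to -65.6 kcal/mol.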